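The reaction is `CN1[CH2:7][C:6](c2ccccc2Cl)=[C:5](C)[CH2:4]1>>Cn1[cH:7][c:6](-c2ccccc2Cl)[c:5](C)[cH:4]1.[H][H]`: which bonds change between the named atoms, and how high is the barrier of this step?

The reactant `C[C:5]1=[C:6](c2ccccc2Cl)[CH2:7]N(C)[CH2:4]1` is a five-membered ring of one nitrogen and four carbons, and the nitrogen bears a methyl group. Each side of the nitrogen has a ring methylene, C7 on one and C4 on the other, and each of these carbons carries two hydrogens. H7 is one of the pair on C7, and H4 is one of the pair on C4. The other two ring atoms, C6 and C5, are joined by the one double bond of the five-membered ring. C6 is the neighbour of C7 and bears a phenyl ring with a chlorine on the carbon next to the point of attachment. C5 is the neighbour of C4 and bears a methyl group.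

As drawn, from left to right, this step is a loss of dihydrogen from a five-membered ring (a 1,4-elimination across the ring).

Two bonds break, H7-C7 and C4-H4, and one forms, H7-H4, between the two named hydrogens. That new bond makes up the second product, `[H][H]`. Within the ring, three bonds change their order: C7-C6 rises to a double bond, C5-C4 rises to a double bond, and C6-C5 drops to a single bond. As drawn, the ring keeps all five of its atoms, and the two bonds from the nitrogen to its ring neighbours are single on both sides of the arrow. The methyl group on the nitrogen, the chlorophenyl group and the methyl group on the ring carbon stay in their places.

The main product `C[c:5]1[cH:4]n(C)[cH:7][c:6]1-c1ccccc1Cl` is a pyrrole ring, and what is new in it is the pair of ring double bonds, with C7 and C4 now bearing one hydrogen each.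

B3LYP-D3(BJ)/def2-SVP for energies, geometries and harmonic frequencies alike, an ideal gas at 298.15 K and 1 atm; in this class one molecule passes through the saddle point, and barriers count from the reactant at its lowest located minimum. A Gibbs free energy of activation adds to the electronic barrier the changes in zero-point energy, thermal enthalpy and, times minus the temperature, entropy. This reaction's barrier: 45.8 kcal/mol in electronic energy, 42.3 kcal/mol in free energy; the correction is -3.5 kcal/mol. 159 reactions of the class are counted: their median correction is -4.1 kcal/mol, and four of five run from -4.8 kcal/mol to -3.7 kcal/mol; here it lies over that range. What to try on a further reaction of the class: take off 4.1 kcal/mol, allow a margin of 0.7 kcal/mol; at least four cases in five stayed inside that. What the median correction gives here, 41.7 kcal/mol, misses the computed 42.3 kcal/mol by 0.6 kcal/mol: inside the margin; the margin is the longer of that range's two sides from the median, so a reaction beyond the end nearer the median can still lie inside it.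

How often such an estimate holds was counted on some computed cases of the class; for further cases it may hold less often.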